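`O[C@]1(C)[C@H](OC(=O)C(C)C)[C@H]2OC([C:1]([C@H]2[C@@H](OC(=O)CC(C)C)[C@]2(O)[C@H](C)CC[C@H]1O2)=[CH2:8])=O.C[CH:9]C`

How far apart do C8 and C9 stand at the transition state of this radical addition, and what does the addition cost in energy?

The step as drawn is `O[C@]1(C)[C@H](OC(=O)C(C)C)[C@H]2OC([C:1]([C@H]2[C@@H](OC(=O)CC(C)C)[C@]2(O)[C@H](C)CC[C@H]1O2)=[CH2:8])=O.C[CH:9]C>>[C@]12(O)[C@@H](CC[C@H]([C@]([C@@H]([C@H]3OC(=O)[C:1]([CH2:8][CH:9](C)C)[C@H]3[C@H]1OC(=O)CC(C)C)OC(C(C)C)=O)(C)O)O2)C`.

In kind, the step is an addition of a carbon radical to the methylene carbon of an alkene that bears a carbonyl group.

One bond forms: C8-C9 joins the radical carbon of the isopropyl radical to the methylene carbon of the substrate. In the same step, C8-C1 turns into a single bond.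

Which groups stand on the reacting atoms? C8 carries two hydrogens and is bonded to C1. C1 is a ring atom, bonded to the carbonyl carbon of the ring ester and to a ring carbon that bears one hydrogen. C9 carries two methyl groups and one hydrogen. In the product, C8 links C1 to C9, and C1 bears the unpaired electron beside the carbonyl group.

Two questions on geometry remain open. How long is the forming bond at the saddle point, and what has become of the double bond there?

The double bond of the substrate appears as C8-C1 at 1.32 Å in the path's first minimum. The calculation places C8-C9 at 2.34 Å in the transition state, beside a C8-C1 separation of 1.35 Å in the transition structure. The product has C8-C9 measuring 1.55 Å at the end of the path, beside C8-C1 at 1.49 Å at the end of the path.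

What is the barrier, and where does the step come out? For the energies, gas-phase free energy (low modes treated after Grimme, 298 K, 1 atm) is meant, counted from the complex of the two partners. The origin of the energies and coordinates is a neural network potential, OrbMol v2. The addition of C9 to C8 has a 5.9 kcal/mol barrier. The step comes out with a -21.3 kcal/mol reaction energy between the two end minima. The start is one located arrangement of the partners, in one conformer, which need not be the lowest. The potential stands in for ωB97M-V with def2-TZVPD.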